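The question is which bonds change in the step `C[C:6](=[O:7])[SiH2:2]c1cccc(F)c1>>C[C:6][O:7][SiH2:2]c1cccc(F)c1`, what sits at the reacting atoms, and where its computed barrier stands within its class. The bond to be made is Si2-O7, and the bond to be broken is Si2-C6. As drawn, from left to right, this step is a 1,2-shift of silicon from carbon to oxygen in an acylsilane. The reactant `C[C:6](=[O:7])[SiH2:2]c1cccc(F)c1` is that acylsilane: C6 carries a methyl group, is doubly bonded to O7 and is singly bonded to Si2. Si2 carries two hydrogens and a benzene ring, and on that ring the fluorine stands meta to the ring carbon bonded to silicon. In the product `C[C:6][O:7][SiH2:2]c1cccc(F)c1`, O7 bridges C6 and Si2, with a single bond to each. C6-O7 drops to a single bond. C6 has two bonds in the product, one to the methyl carbon and one to O7, and it carries no hydrogen. All barriers rest on electronic energies from B3LYP-D3(BJ)/def2-SVP; a barrier is counted from the reactant at its lowest located minimum; the structures are the gas-phase ones throughout, and a solvent model is laid on them in single-point calculations. From the gas phase to a conductor-like polarizable continuum model of acetonitrile this step's barrier goes from 36.5 kcal/mol to 37.3 kcal/mol: a change of +0.8 kcal/mol. In the class as counted, 105 steps, this change of medium moves the barrier by +1.0 kcal/mol in the median; +0.2 kcal/mol to +1.7 kcal/mol covers eight of ten steps; this step is one of the counted; it lies within that span. When a further step of the class is taken up, the class's rule gives that step's barrier in the conductor-like model of acetonitrile as the one in the gas phase plus 1.0 kcal/mol; the margin that goes with the estimate is 0.8 kcal/mol, the farthest that the span runs from its median; what the margin covers is the shift's spread among the counted steps, not a model's error; more than half of the median shift is margin here (0.8 kcal/mol of 1.0 kcal/mol): the direction carries to a further step, the size much less so. Taking this step as the case, 36.5 kcal/mol plus 1.0 kcal/mol is 37.5 kcal/mol, and the calculation in the conductor-like model of acetonitrile has 37.3 kcal/mol, and that leaves 0.2 kcal/mol, inside the margin; without the 1.0 kcal/mol of the rule the gap is 0.8 kcal/mol. B3LYP-D3(BJ)/def2-SVP puts this step's gas-phase barrier too high: on the same geometries ωB97M-V/def2-TZVP gives 28.6 kcal/mol.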